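Which bonds have to be made and broken in `CCOC(=O)C1(C)CC[C:4](=[O+:8][O-:6])CC1>>CCOC(=O)C1(C)CC[C:4]2(CC1)[O:8][O:6]2`?

As drawn, from left to right, this step is a closure of a carbonyl oxide to a dioxirane.

The bond to make is C4-O6, the one new bond on the right-hand side. Nothing has to be cut right through as drawn: C4-O8 drops to a single bond, and those two atoms stay joined.

Start with the molecule on the left. It is built on a six-membered carbon ring, and one ring carbon carries a methyl group and an ethyl ester group. The ring carbon opposite that one is C4, and here the carbonyl oxide sits. C4 has a double bond to O8, which bears a formal positive charge and a single bond to O6. O6 is a terminal oxygen with a formal negative charge. The three reacting atoms make an open chain, and none of them bears a hydrogen.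

The molecule on the right is an isomer of the one on the left. The chain has closed on itself: C4, O8 and O6 now make a three-membered ring, the dioxirane, with a single oxygen-oxygen bond in it. Both formal charges are gone. C4 has four single bonds and belongs to both rings, the six-membered and the three-membered, which makes it a spiro centre.

The two reaction energies told here are taken between the reactant and the product, each at its lowest located minimum, as the product side's energy less the reactant side's; the class is one in which one molecule becomes another; geometries, harmonic frequencies and energies are all computed at B3LYP-D3(BJ)/def2-SVP in the gas phase; each species counts as an ideal gas at 1 atm, 298.15 K; what is called the entropy term is minus the temperature times the change of entropy: plus where entropy is lost, minus where it is gained.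

This step has an electronic reaction energy of -21.0 kcal/mol; in free energy it stands at -19.6 kcal/mol: a correction of +1.4 kcal/mol.

By itself the entropy term is +0.9 kcal/mol: no molecule is gained or lost, so almost none of the free motion becomes vibration, or vibration free motion; beside the entropy term stands +0.5 kcal/mol of zero-point energy and thermal enthalpy.

Across all classes, over 17,607 computed steps in which one molecule becomes another (none larger than 26 non-hydrogen atoms), the median correction is +0.1 kcal/mol, four in five from -1.6 kcal/mol to +3.1 kcal/mol; for any such step of a class not counted here the rule by the count of molecules lets the electronic reaction energy stand as the estimate; margin 3.0 kcal/mol.

In this class by itself 32 steps are counted: a median correction of +1.1 kcal/mol, with four in five from +0.3 kcal/mol to +1.6 kcal/mol; this step lies inside that range.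

On a further step of the class the estimate of the reaction energy in free energy is its electronic reaction energy plus 1.1 kcal/mol, with a margin of 0.8 kcal/mol, and at least four in five of the counted corrections lie that near the median; it is the correction's spread that the margin measures: how accurate the reaction energy is at this level is another matter; a class whose margin is over half of its median (0.8 kcal/mol on 1.1 kcal/mol) settles the correction's sign in four cases of five and leaves its size between +0.3 kcal/mol and +1.6 kcal/mol: the sign carries over, the amount does not.

This step by the count of molecules: -21.0 kcal/mol unchanged, against -19.6 kcal/mol from the calculation, a gap of 1.4 kcal/mol, inside the count's margin of 3.0 kcal/mol.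

The class's rule on this step: -21.0 kcal/mol plus 1.1 kcal/mol gives -19.9 kcal/mol, which lies 0.3 kcal/mol from the computed -19.6 kcal/mol, inside the class's margin of 0.8 kcal/mol; here the class's rule comes nearer.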